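`CC(C)/[C:8](=[C:6](\C)[CH-:9][N+:4]#[C:7]C)[CH3:2]`

The bonds to be made and broken are H2-C7, which forms, and H2-C2, which breaks, in the reaction `CC(C)/[C:8](=[C:6](\C)[CH-:9][N+:4]#[C:7]C)[CH3:2]>>CC(C)[C:8](/[C:6](C)=[CH:9]\[N:4]=[CH:7]\C)=[CH2:2]`. The step drawn here, read from left to right, is a [1,6] shift of hydrogen from a methyl group, cis to the dipole on the far carbon of the vinyl group, to the nitrile carbon of a C-vinyl nitrile ylide, giving a 2-azatriene. The reactant carries its formal charges on neighbouring atoms: C9 bears the negative charge and one hydrogen, and N4 bears the positive charge and a triple bond to C7. C7 holds a methyl group and no hydrogen. C9 is joined to C6, which bears a methyl group and stands in a double bond to C8. C8 carries an isopropyl group and the methyl carbon C2, and C2 holds H2 along with two further hydrogens. The chain C2, C8, C6, C9, N4, C7 links the carbon that gives up H2 to the carbon that receives it. In the product no formal charge stands on any atom. C2-C8 rises to a double bond with C2 as a methylene end, C8-C6 drops to a single bond, and C6-C9 rises to a double bond. C7 now bears the former H2 beside its methyl group and is doubly bonded to N4. The two barriers told here count from the reactant at its lowest located minimum; in this class one molecule passes through the saddle point; all at B3LYP-D3(BJ)/def2-SVP in the gas phase, the geometries and harmonic frequencies too. No vibration is ever at rest; what all of them keep at absolute zero is the zero-point energy, and its change enters the barrier. This step shows 11.9 kcal/mol as electronic barrier and 9.7 kcal/mol with zero-point energy, hence a correction of -2.2 kcal/mol. Over 166 counted steps of the class: a median correction of -2.2 kcal/mol, -2.5 kcal/mol to -2.0 kcal/mol for four in five; this step's correction lies inside that range. With 2.2 kcal/mol taken off, the electronic barrier met the barrier with zero-point energy within 0.3 kcal/mol in at least four of five counted steps; the same serves for a further step of the class. 11.9 kcal/mol less 2.2 kcal/mol leaves 9.7 kcal/mol; computed: 9.7 kcal/mol; the gap, 0.0 kcal/mol, lies inside the margin.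

How often such an estimate holds was counted on some computed cases of the class; for further cases it may hold less often.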